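At the reactant end of the path, before any bond has started to change, two separate molecules stand on the left of the reaction as drawn: `Clc1ccc(/[CH:7]=[S+:6]/[O-:3])cc1.Cl[C:2]#[CH:1]>>Clc1ccc([C@H:7]2[S:6][O:3][CH:1]=[C:2]2Cl)cc1`. As drawn, from left to right, this step is a 1,3-dipolar cycloaddition of a sulfine (a thiocarbonyl oxide) to an alkyne.

What does the sulfine consist of? The sulfine `[O-:3]/[S+:6]=[CH:7]/c1ccc(Cl)cc1` has a chain of three reacting atoms: C7, S6 and O3. C7 is doubly bonded to S6. S6 carries a formal positive charge, and O3, singly bonded to S6, carries a formal negative charge.

What does that chain bear? C7 bears one hydrogen and a benzene ring, and this ring has a chlorine at the position para to C7. S6 and O3 bear no further group.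

What does the other molecule offer? The alkyne `[CH:1]#[C:2]Cl` has C1 and C2 joined by a triple bond. C2 bears a chlorine and C1 bears a hydrogen, so the two ends of the triple bond differ as drawn.

Which atoms meet? The product is `Cl[C:2]1=[CH:1][O:3][S:6][C@@H:7]1c1ccc(Cl)cc1`, and its labels give the answer. Two bonds form: C7-C2 and O3-C1. The carbon with the aryl group thus meets the carbon with the chlorine, and the oxygen meets the carbon with the hydrogen. C7 and O3 are the two ends of the sulfine chain, so a ring closes through C7, S6, O3, C1 and C2.

What becomes of the bonds already present? None of them breaks. C7-S6 drops to a single bond. C2-C1, a triple bond in the alkyne, is drawn as a double bond in the product. O3-S6 is drawn as a single bond on both sides. The formal charges on S6 and O3 are absent from the product as drawn.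

What stands at the reacting atoms in the product? C7 carries four different groups: its hydrogen, the chlorinated benzene ring, S6 and C2, which makes it a stereocentre. C2 carries its chlorine and stands next to C7. C1 carries its hydrogen and is bonded to O3. S6 links C7 and O3 and bears nothing else.

Which atoms make up the ring of the reacting atoms on the path itself? At the saddle point, C7, S6, O3, C1 and C2 form a ring of five atoms.

At B3LYP-D3(BJ)/def2-SVP in the gas phase: electronic energies, counted from the complex of the two partners; a bond's progress is the share made of its change in Wiberg bond order between the path's two ends. The step has a barrier of 17.3 kcal/mol and a reaction energy of -58.9 kcal/mol. The saddle point has C7-C2 at 2.29 Å (bond order 0.29) and O3-C1 at 2.10 Å (bond order 0.32). There the two forming bonds have come 28% of their way on the mean; in its class, 405 steps computed alike, the median is 30% and eight of ten lie between 28% and 31%: this step lies at the lower edge of that span, within a point of its end. Cut in two at their median reaction energy, -57.5 kcal/mol, these steps stand so: the more downhill half has its saddle points at a median of 29%, the other half at 30%: within a point of each other: in this class the two halves do not part; this step is of the more downhill half. Three classes, computed alike and ordered by their median reaction energies, each with that median and, behind it, the median of how far the bonds have come at its saddle points: this step's class, 405 steps: -57.5 kcal/mol, 30%; a loss of carbon dioxide from a beta-lactone ([2+2] cycloreversion to an alkene), 142 steps: -14.7 kcal/mol, 59%; an electrocyclic ring opening of a cyclobutenone to a vinylketene, 632 steps: -1.5 kcal/mol, 59%. In this step's class the bonds have come within 2 points of the class's median in eight of ten or more of the steps: so much to allow for on a next step of the class. A basis as small as def2-SVP describes oxidised sulfur poorly. With the geometries unchanged, a better level, ωB97M-V/def2-TZVP, gives this step a barrier of 24.2 kcal/mol and a reaction energy of -52.3 kcal/mol. At ωB97M-V/def2-TZVP the median reaction energy for this step's class would be about -50 kcal/mol in place of -57.5 kcal/mol.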